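Let us start with what sits on the reacting atoms. In `C[C:1](C)=[NH+:5][CH-:4]N`, C1 carries two methyl groups and a double bond to N5, and N5 bears the positive formal charge and one hydrogen. N5 is joined to C4, which carries the negative formal charge, one hydrogen and an amino group. Our other molecule is ethanol, `C[CH2:7]O`: C7 carries a methyl group, the hydroxyl group and H7, the hydrogen we are watching.

Now we look across the arrow. C4-C7 forms, C1-H7 forms and C7-H7 breaks, all in the same step, and C1-N5 drops to a single bond. So two bonds form and one breaks. The hydroxyl group stays on C7, the amino group stays on C4, and C1 keeps its two methyl groups.

We have one saddle point for this step, with the minima on both sides, all optimised at B3LYP-D3(BJ)/def2-SVP in the gas phase. Two other levels, M06-2X/def2-TZVP and ωB97M-V/def2-TZVP, are single points on these geometries. What does going to each of them do to the barrier? In which direction does each shift go, and how large is it?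

We fix our convention here: unless something else is named, an energy here is an electronic energy at B3LYP-D3(BJ)/def2-SVP in the gas phase, and a barrier is counted from the separated molecules.

We take the shifts one level at a time. In electronic energy in the gas phase, the change from B3LYP-D3(BJ)/def2-SVP to M06-2X/def2-TZVP//B3LYP-D3(BJ)/def2-SVP raises the barrier, counted from the separated molecules, by 4.9 kcal/mol. Next in line, in electronic energy in the gas phase, the change from B3LYP-D3(BJ)/def2-SVP to ωB97M-V/def2-TZVP//B3LYP-D3(BJ)/def2-SVP raises the barrier, counted from the separated molecules, by 2.8 kcal/mol.

Now for the heights themselves: how high does the saddle point stand above ethanol and `CC(C)=[NH+][CH-]N` at each level? With the saddle point and the minima on both sides kept as optimised at B3LYP-D3(BJ)/def2-SVP, the barrier in electronic energy above the separated molecules in the gas phase comes to 27.4 kcal/mol at B3LYP-D3(BJ)/def2-SVP, 32.4 kcal/mol at M06-2X/def2-TZVP and 30.3 kcal/mol at ωB97M-V/def2-TZVP.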